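`C/[C:9](N)=[N:6]\[CH:2]=[CH:1]\C`

Four atoms carry every change in this step: C9, N6, C2 and C1, and at the saddle point they form a ring of four atoms. In the open chain `C/[C:9](N)=[N:6]\[CH:2]=[CH:1]\C` they stand in a row. C9 bears a methyl group and an amino group and is doubly bonded to N6. N6 is singly bonded to C2, and C2 is doubly bonded to C1, which carries the other methyl group.

What has to happen for the chain to become `C[C:9]1(N)[N:6]=[CH:2][CH:1]1C`? The two ends of the row must meet, so C9-C1 forms as the one new bond. C2-C1 drops to a single bond. C2-N6 rises to a double bond. C9-N6 drops to a single bond. The product as drawn is a four-membered ring with one double bond inside it, between nitrogen and carbon.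

How high is the saddle point between these two minima, and how does that height depend on the level chosen for the energy? A convention is needed before any answer: the level is B3LYP-D3(BJ)/def2-SVP in the gas phase and the energies are given in electronic energy, unless something else is named; a barrier is counted from the minimum at the reactant end of the path. The saddle point and the minima on both sides were optimised once, at that level; the two other levels are single points on those structures.

What does the step to the next level do to the barrier? The calculation finds that, in electronic energy in the gas phase, the change from B3LYP-D3(BJ)/def2-SVP to M06-2X/def2-TZVP//B3LYP-D3(BJ)/def2-SVP moves the barrier, counted from the minimum at the reactant end of the path, by 0.1 kcal/mol, which counts as about the same.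

And the step to the third level? Here, in electronic energy in the gas phase, the change from B3LYP-D3(BJ)/def2-SVP to ωB97M-V/def2-TZVP//B3LYP-D3(BJ)/def2-SVP lowers the barrier, counted from the minimum at the reactant end of the path, by 1.9 kcal/mol.

With the shifts told, what are the barriers themselves, level by level in the same order? For the closure of C9-C1, the barrier in electronic energy above the minimum at the reactant end of the path in the gas phase, always with the saddle point and the minima on both sides as optimised at B3LYP-D3(BJ)/def2-SVP, comes to 41.0 kcal/mol at B3LYP-D3(BJ)/def2-SVP, 41.1 kcal/mol at M06-2X/def2-TZVP and 39.1 kcal/mol at ωB97M-V/def2-TZVP.

What remains is the energy of the closed ring against the open chain. At the geometry's own level the step has a reaction energy in electronic energy between the minima at the two ends of the path at B3LYP-D3(BJ)/def2-SVP in the gas phase that comes to 19.3 kcal/mol. The second level assigns it a reaction energy in electronic energy between the minima at the two ends of the path at M06-2X/def2-TZVP//B3LYP-D3(BJ)/def2-SVP in the gas phase that comes to 15.7 kcal/mol. The third level yields a reaction energy in electronic energy between the minima at the two ends of the path at ωB97M-V/def2-TZVP//B3LYP-D3(BJ)/def2-SVP in the gas phase that comes to 13.0 kcal/mol.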